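`C[C:6](=[C:2](N)[NH2:1])[NH:10][CH2:7][CH3:9]`

A: Start with what sits on the reacting atoms. C2 carries an amino group and N1, and N1 bears H1. A double bond ties C2 to C6, and C6 holds a methyl group and N10. N10 bears an ethyl group, with C7 as its methylene carbon and C9 as its methyl carbon.

B: And the reaction as drawn?

A: It is `C[C:6](=[C:2](N)[NH2:1])[NH:10][CH2:7][CH3:9]>>C/[C:6]([C:2](=[NH2+])[NH-:1])=[NH+:10]/[CH2-:7].[CH4:9]`. Counted as drawn, one bond forms and two break: C9-H1 forms, while C7-C9 and N1-H1 break. The drawn fragment that keeps N10 has negative formal charges on C7 and N1, and positive ones on N10 and on the amino nitrogen.

B: What would one expect from the structures?

A: The forecaster reasoned that a methyl fragment would be among the worst leaving fragments. The forecaster reasoned that the barrier would have to pay for a plain carbon-carbon sigma bond broken in a neutral molecule with no strong acceptor to push. The forecaster expected the products to lie uphill of the reactant, and it expected a transition state lying late. The forecaster reasoned that C9 could take H1 only once C9 had carbanion character. C7-C9 should therefore stretch ahead of the hydrogen motion. The path should then run in two stages, with carbon-carbon cleavage leading and a short hydrogen shift from N1 to C9 completing it.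

B: Before any numbers, what are the terms?

A: Unless something else is named, an energy here is an electronic energy at B3LYP-D3(BJ)/def2-SVP in the gas phase, and a barrier is counted from the minimum at the reactant end of the path. Also, by bond order is meant the Wiberg bond order in the IAO basis, by charge the IAO charge.

B: Where do C9, H1 and N1 stand near the reactant side of the stretch?

A: In the calculation, at 1% of the stretch of the path in which the bonds change the electronic energy at B3LYP-D3(BJ)/def2-SVP in the gas phase is 31.4 kcal/mol above the minimum at the reactant end of the path, with C9-H1 at 1.96 Å (bond order 0.02), C7-C9 at 1.83 Å (0.88), N1-H1 at 1.01 Å (0.87).

B: Where does the transition state lie?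

A: The transition state lies at 56% of the stretch of the path in which the bonds change. The blind forecast that the transition state would be late does not hold: judged by how far the bond changes have come, the transition state is central.

B: And the barrier there?

A: The calculation gives a barrier of 67.9 kcal/mol in electronic energy above the minimum at the reactant end of the path at B3LYP-D3(BJ)/def2-SVP in the gas phase, set beside a barrier of 76.6 kcal/mol in electronic energy above the minimum at the reactant end of the path at ωB97M-V/def2-TZVP//B3LYP-D3(BJ)/def2-SVP in the gas phase. The blind forecast of 80.0 kcal/mol for the barrier in electronic energy above the minimum at the reactant end of the path at B3LYP-D3(BJ)/def2-SVP in the gas phase lies 12.1 kcal/mol over the calculated value.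

B: Do C7-C9, C9-H1 and N1-H1 change together or one after the other?

A: The blind forecast that C7-C9 would change before C9-H1 along the path has the numbers leaning its way: they put C7-C9 ahead, though not by enough on every measure for a firm call. Bond by bond, C7-C9 is half changed at 44% of the stretch of the path in which the bonds change, C9-H1 is half changed at 57% of that stretch, and N1-H1 is half changed at 57% of that stretch.

B: How many stages does the path have?

A: The blind forecast that the path would run in two stages does not hold: the path has a single stage.

B: And C9-H1 and N1-H1 past the saddle point?

A: In the computed path, at 75% of the stretch of the path in which the bonds change the electronic energy at B3LYP-D3(BJ)/def2-SVP in the gas phase is 53.6 kcal/mol above the minimum at the reactant end of the path, with C9-H1 at 1.11 Å (bond order 0.83), C7-C9 at 2.56 Å (0.04), N1-H1 at 1.72 Å (0.12). At 75% of that stretch the path is not yet at its end: the energy there lies 28.0 kcal/mol above the minimum at the product end of the path. The calculation gives a reaction energy of 25.6 kcal/mol in electronic energy between the minima at the two ends of the path at B3LYP-D3(BJ)/def2-SVP in the gas phase.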